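The question is which bonds change in `CN(C)C(=O)[CH:5]=[N+:7]=[N-:6].C[C:2]#[C:9]Br>>CN(C)C(=O)[C@H:5]1[N:7]=[N:6][C:2](C)=[C:9]1Br`, how high the barrier of this step is, and how far that number differs from one calculation to the next.

Two bonds have to form, C5-C9 and N6-C2, and no bond has to break. C5-N7 drops to a single bond, and C9-C2 drops to a double bond. N7-N6 is drawn as a double bond on both sides of the arrow.

Now the partners as drawn. In `CN(C)C(=O)[CH:5]=[N+:7]=[N-:6]`, C5 carries one hydrogen and the dimethylamide group and is double-bonded to N7, the central nitrogen of the diazo group, which bears a formal positive charge. N7 is double-bonded in turn to N6, the terminal nitrogen, which bears a formal negative charge. In `C[C:2]#[C:9]Br`, C2 carries the methyl group, C9 carries the bromine, and a triple bond joins the two. The two ends of the diazo chain, C5 and N6, meet the two alkyne carbons: C5 goes to the bromine-bearing C9, and N6 goes to the methyl-bearing C2.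

The product has a ring of five atoms as drawn. Going round it, one passes C5, N7, N6, C2 and C9, and returns to C5. C5 is the one ring atom with four single bonds, and the formal charges of the diazo group are gone. C5-C9 and N6-C2 form in the same step, through one saddle point, and there the reacting atoms form a ring of five atoms, with the amide carbonyl group s-cis to the C5-N7 bond.

No structure was relaxed in a solvent: each number there rests on single points at the gas-phase geometries and is set against the gas phase; energies are electronic, at B3LYP-D3(BJ)/def2-SVP, the barrier counted from the complex of the two partners; 0.5 kcal/mol or less counts as about the same.

For this step the calculation gives a barrier of 24.0 kcal/mol in the gas phase.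

The bromine stays on C9 and the methyl group stays on C2 on both sides of the arrow.

The conductor-like model lowers the barrier by 0.9 kcal/mol in acetonitrile and lowers it by 0.5 kcal/mol in toluene: the second counts as about the same as in the gas phase.

The dimethylamide group likewise stays on C5.

SMD lowers the barrier by 1.7 kcal/mol in acetonitrile and lowers it by 1.2 kcal/mol in toluene.

Between the conductor-like model and SMD the barrier differs most for acetonitrile: by 0.8 kcal/mol, SMD's being the lower.

Charges are IAO charges.

The labelled atoms are C5, the diazo carbon, N7 and N6, the two diazo nitrogens, and C2 and C9, the two alkyne carbons; at them C5-C9 and N6-C2 form, while C5-N7 and C9-C2 change their bond order, and N7-N6 changes only in its computed order.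

At the transition state the labelled atoms bear 0.21 e less charge, signs aside, than at the reactant end of the path.

Of every 100 steps computed alike whose labelled atoms bear over 0.10 e less charge, signs aside, at the transition state, acetonitrile in the conductor-like model lowers the barrier in 31, leaves it about the same in 36 and raises it in 33: this step is one of the 31 with the lower barrier; in SMD acetonitrile lowers this step's barrier.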